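I start with the drawing: `C[N:2]1[C:1](=[O:6])[C:3](=[O:5])[C:10](Cl)=[C:7]1c1ccco1>>C/[N:2]=[C:7](\c1ccco1)[C:10](Cl)=[C:3]=[O:5].[C-:1]#[O+:6]`. The ring has five members: N2, C1, C3, C10 and C7. N2 carries a methyl group. C1 carries O6 as a carbonyl oxygen, and C3 right next to it carries O5 the same way. C10 bears the chlorine. C7 bears the furan ring.

Now I compare the two sides. N2-C1 breaks. C1-C3 breaks. C1 leaves with O6 as carbon monoxide, and the five-membered ring is open. N2-C7 rises to a double bond. C10-C7 drops to a single bond. C3-C10 rises to a double bond. C1-O6 rises to a triple bond. The methyl group stays on N2, the furan ring stays on C7, and the chlorine stays on C10. The step drawn here, read from left to right, is a loss of carbon monoxide from a pyrrole-2,3-dione to an imidoylketene.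

I fix the geometry next. The saddle point and the minima on both sides were optimised at B3LYP-D3(BJ)/def2-SVP. Every other level is a single point on those structures. I have three questions. How high is the barrier at each level? How far apart do those numbers lie? What does each level give for the products?

Unless something else is named, barriers are counted from the reactant at its lowest located minimum and given in electronic energy, in the gas phase, at B3LYP-D3(BJ)/def2-SVP. I begin with the level of the geometry, where the calculation gives a barrier of 53.9 kcal/mol at B3LYP-D3(BJ)/def2-SVP in the gas phase, in electronic energy, above the reactant at its lowest located minimum. I take the other two levels one functional at a time. The next single point brings a barrier of 57.4 kcal/mol at PBE0-D3(BJ)/def2-TZVP//B3LYP-D3(BJ)/def2-SVP in the gas phase, in electronic energy, above the reactant at its lowest located minimum. The last one brings a barrier of 49.2 kcal/mol at ωB97M-V/def2-TZVP//B3LYP-D3(BJ)/def2-SVP in the gas phase, in electronic energy, above the reactant at its lowest located minimum.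

Now the products, the imidoylketene and carbon monoxide. The level of the geometry comes out with a 49.1 kcal/mol reaction energy at B3LYP-D3(BJ)/def2-SVP in the gas phase, in electronic energy, between the separate, relaxed molecules of the two sides. The next single point yields a 49.8 kcal/mol reaction energy at PBE0-D3(BJ)/def2-TZVP//B3LYP-D3(BJ)/def2-SVP in the gas phase, in electronic energy, between the separate, relaxed molecules of the two sides. The last one yields a 37.1 kcal/mol reaction energy at ωB97M-V/def2-TZVP//B3LYP-D3(BJ)/def2-SVP in the gas phase, in electronic energy, between the separate, relaxed molecules of the two sides.

I return to the saddle point. How far does each barrier lie from the one at the level of the geometry? I keep the same order of levels. With B3LYP-D3(BJ)/def2-SVP as the reference, PBE0-D3(BJ)/def2-TZVP//B3LYP-D3(BJ)/def2-SVP gives a barrier, counted from the reactant at its lowest located minimum, that is 3.5 kcal/mol higher, in electronic energy in the gas phase. With B3LYP-D3(BJ)/def2-SVP as the reference, ωB97M-V/def2-TZVP//B3LYP-D3(BJ)/def2-SVP gives a barrier, counted from the reactant at its lowest located minimum, that is 4.7 kcal/mol lower, in electronic energy in the gas phase.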